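What does "the barrier" of the step `Fc1c(F)c(F)c([C@@:8]2([N+:9](=[O:3])[O-:4])CC[CH2:2]2)c(F)c1F>>[O:3]=[N:9][OH:4].Fc1c(F)c(F)c([C:8]2=[CH:2]CC2)c(F)c1F` come to, and how does that figure vary with the way it is calculated?

H2-O4 has to form, while H2-C2 and C8-N9 have to break. C2-C8 rises to a double bond in the same step. The carbocycle of the reactant has four ring atoms, and one of them bears both a nitro group and a pentafluorophenyl ring. That ring atom is C8, and its neighbour C2 carries H2. The hydrogen H2 ends on O4, one of the two oxygens of the nitro group. N9 keeps both O3 and O4, so the fragment that departs is `O=NO`, and the four-membered ring stays intact in `Fc1c(F)c(F)c([C:8]2=[CH:2]CC2)c(F)c1F`, now with a double bond between C2 and C8.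

As drawn, from left to right, this step is a five-centre loss of nitrous acid from a nitroalkane.

How high above the reactant does the saddle point lie? What does that figure become when the same structures are taken to other levels? What does a continuum medium do to it? And where does the step end?

The answer needs a convention: energies are given in electronic energy at ωB97M-V/def2-TZVP//B3LYP-D3(BJ)/def2-SVP in the gas phase and a barrier is counted from the reactant at its lowest located minimum, unless something else is named. For this saddle point the calculation finds a barrier that comes to 46.5 kcal/mol above the reactant at its lowest located minimum, in electronic energy at ωB97M-V/def2-TZVP//B3LYP-D3(BJ)/def2-SVP in the gas phase.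

The structures can now stay fixed while the energy is evaluated in other ways. Side by side, with the saddle point and the minima on both sides kept as optimised at B3LYP-D3(BJ)/def2-SVP, the barrier in electronic energy above the reactant at its lowest located minimum in the gas phase comes to 42.0 kcal/mol at B3LYP-D3(BJ)/def2-SVP, 51.5 kcal/mol at M06-2X/6-31G(d), 47.6 kcal/mol at M06-2X/def2-TZVP, 48.1 kcal/mol at ωB97X-D/def2-SVP and 46.5 kcal/mol at ωB97M-V/def2-TZVP.

Each of these values can also be read against the level at which the structures were optimised. Taking the shifts one at a time, in electronic energy in the gas phase, the change from B3LYP-D3(BJ)/def2-SVP to M06-2X/6-31G(d)//B3LYP-D3(BJ)/def2-SVP raises the barrier, counted from the reactant at its lowest located minimum, by 9.5 kcal/mol. Next, in electronic energy in the gas phase, the change from B3LYP-D3(BJ)/def2-SVP to M06-2X/def2-TZVP//B3LYP-D3(BJ)/def2-SVP raises the barrier, counted from the reactant at its lowest located minimum, by 5.6 kcal/mol. The third comparison is this: in electronic energy in the gas phase, the change from B3LYP-D3(BJ)/def2-SVP to ωB97X-D/def2-SVP//B3LYP-D3(BJ)/def2-SVP raises the barrier, counted from the reactant at its lowest located minimum, by 6.1 kcal/mol.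

The last variation concerns the surroundings, where two solvents each appear in two continuum models. For the first solvent, at B3LYP-D3(BJ)/def2-SVP, in electronic energy, a conductor-like polarizable continuum model of acetonitrile in place of the gas phase moves the barrier, counted from the reactant at its lowest located minimum, by 0.4 kcal/mol: the two values count as about the same. With its second model, at B3LYP-D3(BJ)/def2-SVP, in electronic energy, the SMD (solvation model based on density) continuum model of acetonitrile in place of the gas phase moves the barrier, counted from the reactant at its lowest located minimum, by 0.3 kcal/mol: the two values count as about the same. Turning to the other solvent, at B3LYP-D3(BJ)/def2-SVP, in electronic energy, a conductor-like polarizable continuum model of toluene in place of the gas phase moves the barrier, counted from the reactant at its lowest located minimum, by 0.1 kcal/mol: the two values count as about the same. With its second model, at B3LYP-D3(BJ)/def2-SVP, in electronic energy, the SMD (solvation model based on density) continuum model of toluene in place of the gas phase moves the barrier, counted from the reactant at its lowest located minimum, by 0.4 kcal/mol: the two values count as about the same.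

There remains the question of where the step leads. The step has a reaction energy of 14.2 kcal/mol between the minima at the two ends of the path, in electronic energy at ωB97M-V/def2-TZVP//B3LYP-D3(BJ)/def2-SVP in the gas phase. The path also has a reaction energy of 17.3 kcal/mol between the minima at the two ends of the path, in electronic energy at B3LYP-D3(BJ)/def2-SVP in the gas phase.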